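`N#CC[C:3](CC#N)=[CH:6][CH2:8][N:5]=[N+:2]=[N-:1]`

N1-C3 and N5-C8 are the bonds you have to make and break in `N#CC[C:3](CC#N)=[CH:6][CH2:8][N:5]=[N+:2]=[N-:1]>>N#CC[C:3](CC#N)([CH:6]=[CH2:8])[N:1]=[N+:2]=[N-:5]`. The step drawn here, read from left to right, is a [3,3]-sigmatropic shift of an allylic azide (Winstein rearrangement). Which one forms? N1-C3 forms, and N5-C8 breaks. What does the reactant look like around those atoms? C3 carries two cyanomethyl groups and is double-bonded to C6, which bears one hydrogen. C6 is joined to C8, a methylene carbon, and C8 holds the azide chain through N5. Along that chain you read N5, N2, N1, with the formal positive charge on N2 and the formal negative charge on N1, the free end. And the product? N1 is the atom bonded to C3, and N5 is the free end, now with the formal negative charge. C3 has four neighbours: N1, C6 and the methylene carbons of the two cyanomethyl groups. C6-C3 drops to a single bond and C8-C6 rises to a double bond, which makes C6 and C8 a vinyl group on C3, with C8 as its terminal methylene.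

Every barrier here is an electronic energy at B3LYP-D3(BJ)/def2-SVP; the zero of every barrier is the reactant at its lowest located minimum; the geometries are those optimised in the gas phase, and a solvent model enters by single-point energies on them. The barrier of this step is 25.0 kcal/mol in the gas phase, 23.7 kcal/mol in a conductor-like polarizable continuum model of acetonitrile, a shift of -1.3 kcal/mol with the change of medium. Taking the 140 counted steps of the class together, the same change of medium shifts the barrier by -1.7 kcal/mol in the median, and by -2.6 kcal/mol to -0.7 kcal/mol in eight of ten; this step, itself counted, lies within that span. If a further step of this class is in question, the estimate of the barrier in the conductor-like model of acetonitrile is the value in the gas phase less 1.7 kcal/mol, the margin being 1.0 kcal/mol, the farthest that the span runs from its median; the margin is as wide as the shift scatters in the class and says nothing of a model's accuracy; more than half of the median shift is margin here (1.0 kcal/mol of 1.7 kcal/mol): the direction carries to a further step, the size much less so. With this step's own numbers the rule reads 25.0 kcal/mol less 1.7 kcal/mol, or 23.3 kcal/mol; the barrier computed in the conductor-like model of acetonitrile is 23.7 kcal/mol; the two lie 0.4 kcal/mol apart, inside the margin; had nothing been taken off, 1.3 kcal/mol would lie between the two.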